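`C[C:3]1(C)[CH:7]=[C:2](c2ccc(Br)cc2)[CH:9]=[CH:1][S:4]1>>C[C:3](C)=[CH:7]/[C:2](c1ccc(Br)cc1)=[CH:9]\[CH:1]=[S:4]`

`CO[C:2]1=[CH:7][C:3](C)(C)[S:4][CH:1]=[CH:9]1>>CO/[C:2]([CH:7]=[C:3](C)C)=[CH:9]/[CH:1]=[S:4]`

Taken from left to right as drawn, the one reaction is a six-electron ring opening of a 2H-thiopyran, in which the bond from sulfur to the saturated ring carbon breaks, to an open-chain thiocarbonyl compound with a cis middle double bond and so is the other.

The single change between the two structures is the group on C2: a 4-bromophenyl group in the 4-bromophenyl member and a methoxy group in the methoxy member. The left-hand side of each reaction is a six-membered ring that holds one sulfur atom. In ring order from sulfur its atoms are S4, C1, C9, C2, C7 and C3; C3 is saturated and carries two methyl groups, and the ring double bonds are C9-C1 and C7-C2. The right-hand side of each reaction is an open chain with the atom order S4, C1, C9, C2, C7, C3. For both members the bond changes are the same. S4-C3 breaks. S4-C1 rises to a double bond, which gives the thiocarbonyl group at the end of the chain. C2-C9 rises to a double bond, and C3-C7 rises to a double bond. C7-C2 drops to a single bond, and C9-C1 drops to a single bond. On each side of both reactions, the changed group stands directly on C2, an atom shared by C7-C2 and C2-C9, whose bonds change. In the 4-bromophenyl member a carbon of the aryl ring is bound to C2, with the bromine at the para position of that ring; in the methoxy member the oxygen of the group is bound to C2. C7 stands between C2 and C3, and C9 and C1 stand between C2 and S4.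

One definition serves both members: right-hand side less left-hand side, taken between the reactant and the product, each at its lowest located minimum; the four numbers rest on the structures optimised in the gas phase; the reaction energies compared are electronic ones, from the single level B3LYP-D3(BJ)/def2-SVP; two reaction energies within 1.0 kcal/mol of each other are too close to call; otherwise the more negative one is named as the lower. In the gas phase the 4-bromophenyl member shows a reaction energy of 14.5 kcal/mol, the methoxy member one of 10.0 kcal/mol; the two differ by 4.5 kcal/mol, with the methoxy member the lower. The reaction energies in a conductor-like polarizable continuum model of toluene are 13.9 kcal/mol (the 4-bromophenyl member) and 8.5 kcal/mol (the methoxy member); the methoxy member's reaction energy is the lower of the two, by 5.4 kcal/mol. The methoxy member's reaction energy less the 4-bromophenyl member's equals the energy of an exchange on paper, in which the methoxy member's reaction runs forwards and the 4-bromophenyl member's backwards. Putting the conductor-like model of toluene in place of the gas phase shifts the 4-bromophenyl member's reaction energy by -0.6 kcal/mol and the methoxy member's by -1.5 kcal/mol; the difference was -4.5 kcal/mol and becomes -5.4 kcal/mol: a change of 0.9 kcal/mol. For this class the count runs over 222 pairs, which draw on 205 reactions: the median sizes are 0.7 kcal/mol for the shift of a reaction energy and 0.3 kcal/mol for the change of a difference; in eight pairs out of ten the change stays at 0.6 kcal/mol or less; a lower member can be named in the gas phase in 181 pairs: in the conductor-like model of toluene the same member is lower in 177, the other in none, and the call is too close in 4; this pair was itself counted. On a further pair from this class, the difference in the gas phase is kept as the estimate in the conductor-like model of toluene, with 0.6 kcal/mol either way covering eight cases out of ten; of the 181 ranked pairs the ranking survives in 177; the 0.3 kcal/mol of a difference compares with 0.7 kcal/mol for a reaction energy on its own: at least double; the 0.6 kcal/mol reflects how the differences scatter, not how accurate the continuum model is. Held against that rule, this pair's difference changes by 0.9 kcal/mol, outside the rule's 0.6 kcal/mol; the ranking is the same both times: the methoxy member lies lower in the gas phase and in the conductor-like model of toluene.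

How often such an estimate holds was counted on some computed cases of the class; for further cases it may hold less often.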